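How high is the barrier of the step `[CH:2](N)/[CH:3]=[C:7](/C[C@H](N)C(=O)O)Cl.c1ccccc1S(=O)(=O)[CH:4]=[CH2:8]>>S([CH:4][CH2:8][C@H:2](/[CH:3]=[C:7](\Cl)C[C@@H](C(=O)O)N)N)(=O)(=O)c1ccccc1`, and how long is the new bond C2-C8 at its transition state?

On seeing the substrate, the forecaster thought of an amino-substituted allyl radical with its centre on C2. It reasoned that the lone pair of the amino group would make C2 electron-rich and nucleophilic. The forecaster reasoned that the sulfonyl group would lower the acceptor orbital of the alkene and make C8 the favoured site of attack. It argued that this polar match should lower the barrier. Against this, the forecaster reasoned that the substrate radical would sacrifice both its allyl delocalisation and the help of the nitrogen lone pair on addition. It judged that the sulfonyl group would give the new radical on C4 less stabilisation in return. The forecaster assumed that the amino and acid groups would bind to the sulfonyl oxygens in the reference arrangement of the two partners. It reasoned that some of these contacts would be lost as the reacting carbons approached, which would raise the barrier measured from that arrangement. The forecaster concluded that the polar match would keep the barrier in check against these costs. For the forming bond, the forecaster reasoned that a stabilised substrate radical would give a slightly tighter transition state than a very reactive radical.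

What happens here is an addition of a carbon radical to an alkene that bears an acceptor group. As drawn, C2 bears the amino group, C7 bears the chlorine and C4 bears the sulfonyl group. C2-C8 forms and C8-C4 becomes a single bond. The drawn radical centre is C2 in the substrate and C4 in the product.

The first question is the height of the barrier. For the energies, the zero is the complex of both partners, with gas-phase electronic energy. Structures and energies were obtained with the neural network potential OrbMol v2. The calculation puts the step at a barrier of 15.6 kcal/mol; the blind guess of 12.0 kcal/mol for the barrier lay 3.6 kcal/mol too low. Next comes a reaction energy of 3.9 kcal/mol, between the two end minima. Just one starting arrangement and conformer of the partners was followed.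

The geometry is the second question. Around the reacting carbons the calculation gives C8-C4 measuring 1.32 Å at the reactant end of the path, C2-C3 measuring 1.38 Å at the start of the path and C3-C7 measuring 1.38 Å in the path's first minimum. The same three bonds show C8-C4 at 1.39 Å in the transition state, C2-C3 measuring 1.45 Å in the transition state and C3-C7 measuring 1.33 Å at the saddle point. The product geometry has C8-C4 of length 1.48 Å at the end of the path, C2-C3 measuring 1.50 Å at the product end and C3-C7 measuring 1.32 Å at the product end. The optimised structures have a C2-C8 distance of 1.57 Å in the path's last minimum and C2-C8 measuring 2.05 Å at the saddle. The guess of 2.24 Å for C2-C8 came out 0.19 Å too long. The potential imitates ωB97M-V with def2-TZVPD.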